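A: Two bonds have to break in `C[C:8]1(C)[CH2:6][N:9]1[N:4]=O>>C[C:8](C)=[CH2:6].O=[N+:4]=[N-:9]`: C8-N9 and C6-N9. As drawn, no bond forms between atoms that start apart.

B: Read the atoms off the drawing for me.

A: The reactant is a three-membered ring of two carbons and a nitrogen, with a nitroso group on the nitrogen. C8 carries two methyl groups and C6 is a methylene end. N9 joins both of them and also holds N4, and N4 holds the oxygen.

B: The ring then gives up its nitrogen, and that nitrogen leaves with the nitroso group.

A: Yes. C8 and C6 stay joined, and C8-C6 rises to a double bond, in a fragment of four carbons. N9 stays on N4, and N9-N4 rises to a double bond. In the second product, a chain of three atoms, N4 bears a formal positive charge and N9 a formal negative charge.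

B: As drawn, from left to right, this step is a cheletropic loss of nitrous oxide from an N-nitrosoaziridine.

A: The drawing tells us what has to go and leaves the timing open. One carbon at N9 carries two methyl groups, the other carries none. For the bonds, by bond order is meant the Wiberg bond order in the IAO basis, by charge the IAO charge.

B: Do C8-N9 and C6-N9 break together, or one after the other?

A: Along the path C6-N9 lags behind C8-N9. Along the path the bonds change in one stage.

B: Put numbers on the ring bonds.

A: For what comes, energies are given in electronic energy at B3LYP-D3(BJ)/def2-SVP in the gas phase, unless something else is named, and a barrier is counted from the minimum at the reactant end of the path. Look at N9 and its two ring bonds: 1% into the stretch of the path in which the bonds change, the electronic energy at B3LYP-D3(BJ)/def2-SVP in the gas phase stands at 9.9 kcal/mol above the minimum at the reactant end of the path; C8-N9 is 1.52 Å long (bond order 0.84), C6-N9 is 1.47 Å long (0.94).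

B: How high is the climb?

A: The calculation finds a barrier of 21.8 kcal/mol in electronic energy above the minimum at the reactant end of the path at B3LYP-D3(BJ)/def2-SVP in the gas phase. Beside it stands a barrier of 24.9 kcal/mol in electronic energy above the minimum at the reactant end of the path at ωB97M-V/def2-TZVP//B3LYP-D3(BJ)/def2-SVP in the gas phase.

B: Where does the transition state lie?

A: The transition state lies at 52% of the stretch of the path in which the bonds change.

B: How far have the bond changes come there?

A: Judged by how far the bond changes have come at the transition state, 38% on average (under 40% early, over 60% late), the transition state is early; the per cent of the stretch says where it lies on the way, which is another measure.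

B: Which of C8-N9 and C6-N9 has come further at the transition state?

A: At the transition state, C6-N9 is less advanced than C8-N9.

B: Give me the two carbons at that point.

A: Stay with C8 and C6: 52% into the stretch of the path in which the bonds change, the electronic energy at B3LYP-D3(BJ)/def2-SVP in the gas phase stands at 21.8 kcal/mol above the minimum at the reactant end of the path; C8-N9 is 2.03 Å long (bond order 0.38), C6-N9 is 1.58 Å long (0.78). At 52% of that stretch the path is not yet at its end: the energy there lies 47.6 kcal/mol above the minimum at the product end of the path. The step as drawn comes with a reaction energy of -25.8 kcal/mol in electronic energy between the minima at the two ends of the path at B3LYP-D3(BJ)/def2-SVP in the gas phase.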